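Student: When people quote "the barrier" of this azide step, which number do they mean?

Tutor: Start with the bonds in the drawing `CC(=O)OC[C:5]1=[CH:2]CCC[C@H:9]1[N:3]=[N+:6]=[N-:4]>>CC(=O)OC[C:5]1=[CH:9]CCC[C@@H:2]1[N:4]=[N+:6]=[N-:3]`: N4-C2 forms and N3-C9 breaks. The azide group is bonded to C9 through N3 on the left, and to C2 through N4 on the right. In the ring, C9-C5 rises to a double bond and C5-C2 drops to a single bond. The side chain with the ester group stays on C5 in both drawings.

As drawn, from left to right, this step is a [3,3]-sigmatropic shift of an allylic azide (Winstein rearrangement). The two sides of this step are mirror images of one molecule, which a drawing without stereo marks does not show: the step is degenerate.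

Now the open questions. How high is the saddle point? How does that figure move when the kind of energy changes? From where is it counted? Throughout, barriers are counted from the reactant at its lowest located minimum; unless something else is named they are given in electronic energy, in the gas phase, at ωB97M-V/def2-TZVP//B3LYP-D3(BJ)/def2-SVP.

The calculation gives this step a 26.6 kcal/mol barrier in electronic energy above the reactant at its lowest located minimum at ωB97M-V/def2-TZVP//B3LYP-D3(BJ)/def2-SVP in the gas phase. That bare electronic figure is our starting entry, and we can now walk through the other kinds of energy one at a time, all for one saddle point.

Zero-point energy is the next term, and with it the step has a 25.4 kcal/mol barrier in electronic energy with zero-point energy above the reactant at its lowest located minimum at ωB97M-V/def2-TZVP//B3LYP-D3(BJ)/def2-SVP in the gas phase. Moving on to enthalpy, the step carries a 25.1 kcal/mol barrier in enthalpy above the reactant at its lowest located minimum at ωB97M-V/def2-TZVP//B3LYP-D3(BJ)/def2-SVP in the gas phase. Free energy comes next, and with every mode treated as harmonic the calculation finds a 26.5 kcal/mol barrier in free energy (harmonic, 1 atm) above the reactant at its lowest located minimum at ωB97M-V/def2-TZVP//B3LYP-D3(BJ)/def2-SVP in the gas phase. Put as a shift, going from electronic energy to free energy (harmonic, 1 atm) at B3LYP-D3(BJ)/def2-SVP in the gas phase moves the barrier, counted from the reactant at its lowest located minimum, by 0.1 kcal/mol, which counts as about the same. Treating the low modes after Grimme, the step has a 26.0 kcal/mol barrier in free energy (low modes after Grimme, 1 atm) above the reactant at its lowest located minimum at ωB97M-V/def2-TZVP//B3LYP-D3(BJ)/def2-SVP in the gas phase.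

A free energy also carries a convention of its own. The standard state is the reference concentration or pressure at which a free energy is quoted. Switching the harmonic free energy to the other standard state gives a 26.5 kcal/mol barrier in free energy (harmonic, 1 M) above the reactant at its lowest located minimum at ωB97M-V/def2-TZVP//B3LYP-D3(BJ)/def2-SVP in the gas phase. With the low modes after Grimme, that switch leaves the step with a 26.0 kcal/mol barrier in free energy (low modes after Grimme, 1 M) above the reactant at its lowest located minimum at ωB97M-V/def2-TZVP//B3LYP-D3(BJ)/def2-SVP in the gas phase.

And from where is all this counted? A second starting point is the minimum at the reactant end of the path, and from it the step has a 26.6 kcal/mol barrier in electronic energy above the minimum at the reactant end of the path at ωB97M-V/def2-TZVP//B3LYP-D3(BJ)/def2-SVP in the gas phase.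

Last, where does the step lead? The step shows a reaction energy in electronic energy between the minima at the two ends of the path at B3LYP-D3(BJ)/def2-SVP in the gas phase that comes to 0.3 kcal/mol. It also shows a reaction energy in electronic energy between the minima at the two ends of the path at ωB97M-V/def2-TZVP//B3LYP-D3(BJ)/def2-SVP in the gas phase that comes to -0.2 kcal/mol.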